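In `C=[CH:5][CH2:9][C:3](=[O:2])[NH:7]N>>[O:2]=[C:3]=[CH2:9].C=[CH:5][NH:7]N`, N7-C5 has to be made, while C9-C5 and N7-C3 have to be broken. The bonds that change in this step: a carbon-nitrogen bond forms, a carbon-carbon bond breaks, a carbon-nitrogen bond breaks and a carbon-carbon single bond becomes a double bond; the members of its class, steps that start from one molecule, drawn from two public data sets and recomputed here, share this pattern. For the class it counts which bonds change and which of them share an atom, nothing else in the molecule; no member has more than 10 non-hydrogen atoms.

What is the starting molecule? It is a hydrazide with an open chain of four carbons. The chain begins at a terminal methylene carbon, double-bonded to C5, which bears one hydrogen. C5 is joined to the methylene carbon C9, and C9 to the carbonyl carbon C3. C3 bears the oxygen O2 and the nitrogen N7, and N7 bears one hydrogen and an amino group.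

Where does the chain part? It parts between C5 and C9. The nitrogen N7 leaves the carbonyl carbon C3 and takes the place of C9 on C5.

What is new in the two products? One is ketene: C9-C3 rises to a double bond, and C3 now bears just two neighbours, O2 and C9, each by a double bond. The other is vinylhydrazine, whose new bond is N7-C5, with C5 now bearing nitrogen in place of carbon.

Which atoms form the ring at the saddle point? N7, C5, C9 and C3 form a ring of four there, and O2 lies outside it.

On geometries from B3LYP-D3(BJ)/def2-SVP throughout: electronic energies in the gas phase, with barriers from the minimum at the reactant end of the path.

+0.2 kcal/mol: by so much this step's barrier moves from M06-2X/def2-TZVP, 85.3 kcal/mol, to ωB97M-V/def2-TZVP, 85.5 kcal/mol. Eight of ten of the 419 steps of its class computed alike show a move between -1.2 kcal/mol and +1.2 kcal/mol, with a median of +0.1 kcal/mol: this step lies inside that span. A small median move, +0.1 kcal/mol: the allowance is what to mind; the barrier at ωB97M-V/def2-TZVP of a next step computed alike is estimated by its barrier at M06-2X/def2-TZVP with the class's median added, give or take 1.3 kcal/mol: the sum lay that near in eight of ten or more of the steps counted. Left as it stands, this step's 85.3 kcal/mol at M06-2X/def2-TZVP lies 0.2 kcal/mol from its barrier at ωB97M-V/def2-TZVP; adding the median gives 85.4 kcal/mol and leaves 0.1 kcal/mol: within the allowance. This step is one of the 419 steps counted.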